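Look at the two molecules as drawn before anything else. The dipole `[CH:4]#[N+:3][O-:5]` is a chain of three heavy atoms: C4 carries only a hydrogen, N3 bears the formal positive charge and O5 the formal negative one. The alkene `CO/[CH:8]=[CH:2]/[N+](=O)[O-]` has a methoxy group on C8 and a nitro group on C2, on opposite sides of the double bond. Which bonds must be made? C4-C8 forms and O5-C2 forms, and the product `CO[C@@H:8]1[CH:4]=[N:3][O:5][C@H:2]1[N+](=O)[O-]` is a ring of five atoms with the methoxy group on the carbon beside C4 and the nitro group on the carbon beside O5.

How high would you put the climb from the structures alone? The forecaster reasoned that the methoxy and nitro groups polarize the alkene strongly. It thought that C4 would normally go to the nitro-bearing carbon, so that bonding to C8 should cost a penalty. Against that, the forecaster argued that the unsubstituted dipole is small and that additions of this kind should have low intrinsic barriers. For the reaction energy, the forecaster expected a strong release from trading pi bonds for two sigma bonds, and it thought that the lost conjugation of the nitro group would offset this only slightly.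

Now you need a convention: unless something else is named, an energy here is an electronic energy at ωB97M-V/def2-TZVP on geometries from B3LYP-D3(BJ)/def2-SVP in the gas phase, and a barrier is counted from the separated molecules. For this saddle point you get a barrier in electronic energy above the separated molecules at ωB97M-V/def2-TZVP//B3LYP-D3(BJ)/def2-SVP in the gas phase that comes to 19.8 kcal/mol. On the climb, the blind forecast of 12.0 kcal/mol for the barrier in electronic energy above the separated molecules at ωB97M-V/def2-TZVP//B3LYP-D3(BJ)/def2-SVP in the gas phase came out 7.8 kcal/mol too low. The two sides of the step are separated by a reaction energy in electronic energy between the separate, relaxed molecules of the two sides at ωB97M-V/def2-TZVP//B3LYP-D3(BJ)/def2-SVP in the gas phase that comes to -41.9 kcal/mol. The blind forecast of -45.0 kcal/mol for the reaction energy in electronic energy between the separate, relaxed molecules of the two sides at ωB97M-V/def2-TZVP//B3LYP-D3(BJ)/def2-SVP in the gas phase came out 3.1 kcal/mol too low.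

What happens when you change the kind of energy? Step one: going from electronic energy to electronic energy with zero-point energy at B3LYP-D3(BJ)/def2-SVP in the gas phase raises the barrier, counted from the separated molecules, by 1.1 kcal/mol. The enthalpy of activation is the enthalpy of the saddle point minus the enthalpy of the starting molecules. Here going from electronic energy to enthalpy at B3LYP-D3(BJ)/def2-SVP in the gas phase moves the barrier, counted from the separated molecules, by 0.1 kcal/mol, which counts as about the same. With free energy, going from electronic energy to free energy (harmonic, 1 atm) at B3LYP-D3(BJ)/def2-SVP in the gas phase raises the barrier, counted from the separated molecules, by 12.3 kcal/mol. Treat the low modes differently, and going from electronic energy to free energy (low modes after Grimme, 1 atm) at B3LYP-D3(BJ)/def2-SVP in the gas phase raises the barrier, counted from the separated molecules, by 12.5 kcal/mol. Change the standard state as well, and you arrive at a barrier in free energy (low modes after Grimme, 1 M) above the separated molecules at ωB97M-V/def2-TZVP//B3LYP-D3(BJ)/def2-SVP in the gas phase that comes to 30.4 kcal/mol.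

And what do other levels say on the same geometries? Side by side, with the saddle point and the minima on both sides kept as optimised at B3LYP-D3(BJ)/def2-SVP, the barrier in electronic energy above the separated molecules in the gas phase comes to 15.1 kcal/mol at B3LYP-D3(BJ)/def2-SVP, 14.6 kcal/mol at PBE0-D3(BJ)/def2-SVP, 21.7 kcal/mol at ωB97X-D/def2-TZVP and 19.8 kcal/mol at ωB97M-V/def2-TZVP. Taken singly, in electronic energy in the gas phase, the change from B3LYP-D3(BJ)/def2-SVP to PBE0-D3(BJ)/def2-SVP//B3LYP-D3(BJ)/def2-SVP moves the barrier, counted from the separated molecules, by 0.5 kcal/mol, which counts as about the same. Finally, in electronic energy in the gas phase, the change from B3LYP-D3(BJ)/def2-SVP to ωB97X-D/def2-TZVP//B3LYP-D3(BJ)/def2-SVP raises the barrier, counted from the separated molecules, by 6.6 kcal/mol.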